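`CC[C:5]1=[CH:8][CH:2]=[CH:3]C1.COC(=O)C[CH:4]=[O:7]`

The bonds to make are C3-C4 and C5-O7, and the equation that asks for them is `CC[C:5]1=[CH:8][CH:2]=[CH:3]C1.COC(=O)C[CH:4]=[O:7]>>CC[C@:5]12C[C@H:3]([CH:2]=[CH:8]1)[C@@H:4](CC(=O)OC)[O:7]2`. I take stock of the left side. One molecule is `CC[C:5]1=[CH:8][CH:2]=[CH:3]C1`. Its five-membered ring holds C5, C8, C2, C3 and one methylene, and the ethyl group stands on C5. The other molecule is `COC(=O)C[CH:4]=[O:7]`. There O7 sits on C4 by a double bond, and a methylene links C4 to the ester group.

Now the bookkeeping, straight from the drawing. C4-O7 drops to a single bond. C8-C5 drops to a single bond, and so does C3-C2. C2-C8 rises to a double bond. Nothing breaks outright as drawn. The step drawn here, read from left to right, is a hetero-Diels-Alder reaction of a diene with a heterodienophile. C3 and C5 are the ends of the diene, and C4 and O7 are the two atoms they reach.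

At the saddle point of this step the reacting atoms form a ring of six atoms, in the exo shape. That saddle point and the minima on both sides were optimised at B3LYP-D3(BJ)/def2-SVP. Each other level here is a single point on those structures. I have three questions, and I take them in turn. What does each change of level do to the barrier? How high is the barrier at each level? How far does the product lie from the reactants at each level?

Here the level is B3LYP-D3(BJ)/def2-SVP in the gas phase, energies are told in electronic energy and a barrier is measured from the separated molecules, save where something else is named.

I begin with the level that keeps the name of the geometry's own and swaps the basis set. In electronic energy in the gas phase, the change from B3LYP-D3(BJ)/def2-SVP to B3LYP-D3(BJ)/def2-TZVP//B3LYP-D3(BJ)/def2-SVP raises the barrier, counted from the separated molecules, by 3.9 kcal/mol. Next I keep that basis set and swap the name in front. In electronic energy in the gas phase, the change from B3LYP-D3(BJ)/def2-SVP to ωB97M-V/def2-TZVP//B3LYP-D3(BJ)/def2-SVP raises the barrier, counted from the separated molecules, by 3.9 kcal/mol. The remaining level carries another name and another basis set. In electronic energy in the gas phase, the change from B3LYP-D3(BJ)/def2-SVP to ωB97X-D/6-311+G(d,p)//B3LYP-D3(BJ)/def2-SVP raises the barrier, counted from the separated molecules, by 4.6 kcal/mol.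

With the shifts settled, I set the barriers down in the same order, the geometry's own level at the head. I start from a barrier that comes to 12.9 kcal/mol above the separated molecules, in electronic energy at B3LYP-D3(BJ)/def2-SVP in the gas phase. Next I write a barrier that comes to 16.8 kcal/mol above the separated molecules, in electronic energy at B3LYP-D3(BJ)/def2-TZVP//B3LYP-D3(BJ)/def2-SVP in the gas phase. Then comes a barrier that comes to 16.8 kcal/mol above the separated molecules, in electronic energy at ωB97M-V/def2-TZVP//B3LYP-D3(BJ)/def2-SVP in the gas phase. The list closes with a barrier that comes to 17.5 kcal/mol above the separated molecules, in electronic energy at ωB97X-D/6-311+G(d,p)//B3LYP-D3(BJ)/def2-SVP in the gas phase.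

That leaves the far side of the step, the bicyclic product against the two molecules I began with. I keep the order of levels once more. I open with a reaction energy that comes to -13.4 kcal/mol between the separate, relaxed molecules of the two sides, in electronic energy at B3LYP-D3(BJ)/def2-SVP in the gas phase. Next stands a reaction energy that comes to -6.6 kcal/mol between the separate, relaxed molecules of the two sides, in electronic energy at B3LYP-D3(BJ)/def2-TZVP//B3LYP-D3(BJ)/def2-SVP in the gas phase. Then comes a reaction energy that comes to -16.1 kcal/mol between the separate, relaxed molecules of the two sides, in electronic energy at ωB97M-V/def2-TZVP//B3LYP-D3(BJ)/def2-SVP in the gas phase. I close with a reaction energy that comes to -13.7 kcal/mol between the separate, relaxed molecules of the two sides, in electronic energy at ωB97X-D/6-311+G(d,p)//B3LYP-D3(BJ)/def2-SVP in the gas phase.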